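The bonds to be made in `O=[N+]([O-])/[C:1](=[CH:8]\CCC[CH:2]=[CH2:6])[CH:5]=[CH2:4]>>O=[N+]([O-])[C:1]1=[CH:5][CH2:4][CH2:6][C@@H:2]2CCC[C@H:8]21` are C8-C2 and C4-C6, and no bond is broken outright. The drawn C8-C1 double bond drops to a single bond, C5-C4 drops to a single bond, C2-C6 drops to a single bond, and C1-C5 rises to a double bond. The step drawn here, read from left to right, is an intramolecular Diels-Alder reaction. The four carbons C8, C1, C5 and C4 make up the diene, with the nitro group on C1, one hydrogen on C8 and a methylene end at C4. Of these four carbons, C1 and C5 are the inner pair, and C8 and C4 are the outer pair that take up the new bonds. The partner double bond joins C2, which carries one hydrogen, to C6, a methylene end. A chain of three methylene groups links C8 to C2, so the two reacting units belong to one molecule.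

The product as drawn has two fused rings, a six-membered ring that carries the nitro group and a five-membered ring built on the former chain. Its ring double bond stands between C1 and C5, and the nitro group stays on C1. C2 and C8 each hold one hydrogen in the product and are drawn as stereocentres.

Three matters remain open from the drawing alone: how high the barrier stands, where the transition state lies on the path, and what energy separates the two ends. Any answer has to come from the calculation. What follows is electronic energy at B3LYP-D3(BJ)/def2-SVP in the gas phase, with each barrier counted from the minimum at the reactant end of the path, wherever nothing else is named. Charges are IAO charges and bond orders are Wiberg bond orders in the IAO basis.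

The atoms to watch along the path are the pairs C8, C2 and C4, C6. The point at 24% of the stretch of the path in which the bonds change has an electronic energy at B3LYP-D3(BJ)/def2-SVP in the gas phase of 13.9 kcal/mol above the minimum at the reactant end of the path, with 2.41 Å for C8-C2 (bond order 0.13), 2.60 Å for C4-C6 (0.11). How high is the barrier that this molecule has to cross? The climb comes out as an 18.4 kcal/mol barrier above the minimum at the reactant end of the path, in electronic energy at B3LYP-D3(BJ)/def2-SVP in the gas phase. Beside it stands a 23.1 kcal/mol barrier above the minimum at the reactant end of the path, in electronic energy at ωB97M-V/def2-TZVP//B3LYP-D3(BJ)/def2-SVP in the gas phase. Where does the transition state lie? The transition state lies at 47% of the stretch of the path in which the bonds change. Early or late is judged here by the bond orders: on average the two forming bonds have come 35% of their way at the transition state (early under 40%, late over 60%), which makes it early; the place on the way, in per cent of the stretch, is a second measure. Along the path the bonds change in one stage. The calculated saddle point has a trans ring fusion.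

The pairs C8, C2 and C4, C6 are again the atoms to read at the next point. The point at 98% of the stretch of the path in which the bonds change has an electronic energy at B3LYP-D3(BJ)/def2-SVP in the gas phase of 22.1 kcal/mol below the minimum at the reactant end of the path, with 1.63 Å for C8-C2 (bond order 0.92), 1.72 Å for C4-C6 (0.94). The path goes on beyond the point at 98% of that stretch: the energy there is still 17.3 kcal/mol above the minimum at the product end of the path. The step carries a -39.4 kcal/mol reaction energy between the minima at the two ends of the path, in electronic energy at B3LYP-D3(BJ)/def2-SVP in the gas phase.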